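Right, what has to happen in `CS(=O)(=O)[C:9]([CH:2]=[CH2:7])=[CH2:6].CCC[CH:5]=[O:3]>>CCC[C@H:5]1[CH2:6][C:9](S(C)(=O)=O)=[CH:2][CH2:7][O:3]1`? C6-C5 forms. C7-O3 forms. Those are the two new bonds. No link between two atoms is lost in the drawing. C5-O3 drops to a single bond, C6-C9 drops to a single bond, C2-C7 drops to a single bond, and C9-C2 rises to a double bond.

Now I read the partners. The diene is `[CH2:7]=[CH:2][C:9](=[CH2:6])S(C)(=O)=O`: C6 and C7 are its two methylene ends, C9 and C2 are its inner carbons, and C9 bears the methylsulfonyl group. The other partner here is the aldehyde `CCC[CH:5]=[O:3]`, with C5 as its carbonyl carbon and O3 as its oxygen. I walk round the new ring: C5, C6, C9, C2, C7, O3, and back to C5. That makes six atoms, and the product `CCC[C@H]1CC(S(C)(=O)=O)=CCO1` keeps them as a ring. At the transition state the reacting atoms form a ring of six atoms in all four members.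

The diene stays the same in every member. The variation lies in the group on C5, and C5 is itself a reacting atom. Propyl is the group in the reaction I just drew. The aldehyde `[O:3]=[CH:5]C1CCC1` puts a cyclobutyl group there, `[O:3]=[CH:5]c1cccc(F)c1` a 3-fluorophenyl group, and `[O:3]=[CH:5]c1ccccc1Cl` a 2-chlorophenyl group. I sort them by the atom joined to C5. Propyl and cyclobutyl join it through a saturated carbon. That carbon belongs to a chain in propyl and to a ring of four carbons in cyclobutyl. The 3-fluorophenyl and 2-chlorophenyl groups join C5 through a carbon of a benzene ring. In the 2-chlorophenyl group the chlorine stands on the ring carbon next to the one joined to C5. In the 3-fluorophenyl group one ring carbon lies between the fluorine's carbon and that one.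

I have two questions now. How high is each barrier? Does anything else change from member to member along with it?

For the energies I fix the ground rules once: the setting, unless another is named: electronic energy, ωB97M-V/def2-TZVP//B3LYP-D3(BJ)/def2-SVP, the gas phase, with a barrier measured from the separated molecules. I begin with one member from each sorted pair: the barrier in electronic energy above the separated molecules at ωB97M-V/def2-TZVP//B3LYP-D3(BJ)/def2-SVP in the gas phase for the 2-chlorophenyl member, 20.6 kcal/mol, is lower than that for the cyclobutyl member, 22.5 kcal/mol. The remaining two are again one from each pair: the barrier in electronic energy above the separated molecules at ωB97M-V/def2-TZVP//B3LYP-D3(BJ)/def2-SVP in the gas phase for the propyl member, 23.8 kcal/mol, and that for the 3-fluorophenyl member, 23.2 kcal/mol, are about the same. Across all four, the calculation spans a range of 3.2 kcal/mol between the lowest and the highest value of the barrier in electronic energy above the separated molecules at ωB97M-V/def2-TZVP//B3LYP-D3(BJ)/def2-SVP in the gas phase in the series.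

Now the reaction energies. In rising order of the reaction energy in electronic energy between the separate, relaxed molecules of the two sides at ωB97M-V/def2-TZVP//B3LYP-D3(BJ)/def2-SVP in the gas phase: the cyclobutyl member, -32.5 kcal/mol; the 2-chlorophenyl member, -30.3 kcal/mol, and the propyl member, -29.8 kcal/mol, about the same; the 3-fluorophenyl member, -28.4 kcal/mol. Does the reaction energy go along with the barrier here? Among the four members, in two of the three pairs that differ in both, the lower barrier in electronic energy above the separated molecules at ωB97M-V/def2-TZVP//B3LYP-D3(BJ)/def2-SVP in the gas phase goes with the lower reaction energy between the separate, relaxed molecules of the two sides, in the other one with the higher: the two do not go one way together; in one further pair the barrier differs though the reaction energy does not.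

I move on to the geometry of the saddle point. The bond I measure is C6-C5, the one that joins a methylene end of the diene to the carbonyl carbon. The members with a saturated carbon on C5 have a C6-C5 distance of 2.11 Å at the transition state of the propyl member and a C6-C5 distance of 2.10 Å at the transition state of the cyclobutyl member. The members with a benzene ring on C5 have a C6-C5 distance of 2.14 Å at the transition state of the 3-fluorophenyl member and a C6-C5 distance of 2.14 Å at the transition state of the 2-chlorophenyl member.

Distances are one measure, and the next one needs a definition: by bond order is meant the Wiberg bond order in the IAO basis, at B3LYP-D3(BJ)/def2-SVP. How far have the two new bonds come? The two forming bonds have made 44% of their change in bond order on average at the transition state of the propyl member, and the two forming bonds have made 43% of their change in bond order on average at the transition state of the cyclobutyl member. The two forming bonds have made 44% of their change in bond order on average at the transition state of the 3-fluorophenyl member, and the two forming bonds have made 44% of their change in bond order on average at the transition state of the 2-chlorophenyl member.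

I open up the 2-chlorophenyl member bond by bond: C6-C5 has covered 42% of the way to its product bond order, and C7-O3 has covered 46% of the way to its product bond order. C7-O3 and C6-C5 are about equally far along at the transition state of the 2-chlorophenyl member.

How evenly do the two bonds change in each member? With a saturated carbon on C5, the calculation has a synchronicity of 0.99 at the transition state of the propyl member and a synchronicity of 0.98 at the transition state of the cyclobutyl member. With a benzene ring on C5, it has a synchronicity of 0.94 at the transition state of the 3-fluorophenyl member and a synchronicity of 0.95 at the transition state of the 2-chlorophenyl member.

My last question is where the transition state stands on the path. The transition state is central in all four members.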